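Which bonds does this step make, and how does it stand among the steps of its class? The reaction as drawn is `C/[N+:1]([CH2-:3])=[CH:4]\C#N.C[C:7](C#N)=[CH2:8]>>C[N:1]1[CH2:3][C@:7](C)(C#N)[CH2:8][C@H:4]1C#N`; in it a cyano group and one hydrogen sit on C4, two hydrogens on C3, and a methyl group on N1, the atom between C3 and C4, while C7 carries a methyl group and a cyano group and C8 carries two hydrogens. The step drawn here, read from left to right, is a 1,3-dipolar cycloaddition of an azomethine ylide to an alkene. Two molecules stand on the left. One, `[CH2-:3]/[N+:1](C)=[CH:4]/C#N`, is the ylide: a chain of C3, N1 and C4, with a positive formal charge on N1, a negative formal charge on C3, and N1 doubly bonded to C4. The other, `[CH2:8]=[C:7](C)C#N`, is the alkene, with its double bond between C7 and C8. One molecule stands on the right: `C[N:1]1[CH2:3][C@:7](C)(C#N)[CH2:8][C@H:4]1C#N`, a neutral five-membered ring of N1, C3, C7, C8 and C4. Two bonds are new there: C4-C8 forms, and C3-C7 forms. C8-C7 drops to a single bond. The double bond from the nitrogen to its cyano-bearing carbon is drawn single in the product, and both formal charges are gone. C4 and C7 are drawn as stereocentres in the ring. The energies are electronic, in the gas phase; by reaction energy is meant the difference between the separate, relaxed molecules of the two sides; both levels are run on one set of geometries, from B3LYP-D3(BJ)/def2-SVP. From B3LYP-D3(BJ)/def2-SVP to B3LYP-D3(BJ)/def2-TZVP this step's reaction energy goes from -54.0 kcal/mol to -48.2 kcal/mol; the shift is +5.8 kcal/mol. Over 449 counted steps of this class, the same change of level shifts the reaction energy by +6.7 kcal/mol in the median, by +5.9 kcal/mol to +8.0 kcal/mol in eight of ten; this step, one of those counted, lies under that span. With a further step of this class in hand, the reaction energy at B3LYP-D3(BJ)/def2-TZVP is estimated as the one at B3LYP-D3(BJ)/def2-SVP plus 6.7 kcal/mol, with a margin of 1.3 kcal/mol, that span's farthest reach from its median; it is the shift's spread that the margin measures: how near either level comes to the true value is another matter. For this step the rule yields -54.0 kcal/mol plus 6.7 kcal/mol, that is -47.3 kcal/mol, against -48.2 kcal/mol at B3LYP-D3(BJ)/def2-TZVP, a gap of 0.9 kcal/mol, inside the margin; a step beyond the span's end nearer the median can still lie inside the margin, which is the span's longer side. With the geometries unchanged, a better level, ωB97M-V/def2-TZVP, gives this step a reaction energy of -63.0 kcal/mol.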